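Ethane leaves, and a hydrogen goes with it: that is the first thought the forecaster would have had on seeing `C[CH2:8][C:5](N)(N)[NH:9][NH:1]N` beside `N/[N:1]=[NH+:9]/[C-:5](N)N` and `C[CH3:8]`. I read the structures myself. C8 is the methylene carbon of the ethyl group, bonded to C5. C5 carries two amino groups and N9. N9 is bonded to N1, and N1 carries H1 and a further amino group. Three bonds change as drawn. C5-C8 breaks. N1-H1 breaks. C8-H1 forms. The reacting atoms C8, C5, N9, N1 and H1 make a ring of five atoms at the transition state. In the product, C5 is drawn with a negative charge and N9 with a positive one.

Now the forecast. The forecaster reasoned that a ring of five atoms should be an uncomfortable frame for a hydrogen transfer. The forecaster judged the ethyl group to be a poor leaving fragment. It reasoned that C8 would have to take a hydrogen from a nitrogen that should give it up reluctantly. The forecaster thought that the amino groups could soften this penalty, and it thought that they would leave a large part of it standing. So a high barrier was expected. The forecaster assumed that separating charge without a medium should be costly, so it expected the product to lie above the reactant. The forecaster inferred that the transition state would then look like the product. It pictured the hydrogen as well displaced from N1 toward C8, and it expected the carbon-carbon bond to be strongly stretched.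

I turn to the calculation, geometry to begin with. The saddle point shows 1.59 Å for C8-H1 and 2.55 Å for C5-C8 and 1.16 Å for N1-H1 at the transition state. I need a convention before I go on: by bond order is meant the Wiberg bond order in the IAO basis, by charge the IAO charge, at B3LYP-D3(BJ)/def2-SVP on the data set's geometries. On how far the carbon-carbon bond has changed: C5-C8 stands at 72% of its change in bond order at the transition state. On the two bonds to the hydrogen: C8-H1 stands at 33% of its change in bond order, and N1-H1 stands at 33% of its change in bond order. I set the carbon-carbon bond beside each of them: at the transition state, C5-C8 is further along than C8-H1, and C5-C8 is further along than N1-H1 at the transition state. For the three as a group, on average the three forming and breaking bonds stand at 46% of their change in bond order at the transition state. The calculation also gives a synchronicity of 0.72 at the transition state. The charges there show C8 with a charge of -0.53 e at the transition state and C5 with a charge of 0.34 e.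

Now the energies. The convention is this: energies are given in electronic energy at B3LYP-D3/TZVP in the gas phase, unless something else is named, and a barrier is counted from the reactant as the data set optimised it on its own. Bond orders and charges are ours, at B3LYP-D3(BJ)/def2-SVP on the geometries of the RGD1 data set; the energies are that set's own, at B3LYP-D3/TZVP; the set assigned the saddle point to this reaction with a trained classifier, and it reports no path followed from it at a DFT level. The calculation gives a barrier of 59.0 kcal/mol in electronic energy at B3LYP-D3/TZVP in the gas phase (above the reactant as the data set optimised it on its own). Between the two sides it gives a reaction energy of 23.6 kcal/mol in electronic energy at B3LYP-D3/TZVP in the gas phase (between the molecules of the two sides, each as the data set optimised it on its own). For the way back it gives a reverse barrier in electronic energy at B3LYP-D3/TZVP in the gas phase (above the separate products, each as the data set optimised it on its own) that comes to 35.4 kcal/mol.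

I take the verdicts one at a time. On the barrier: the blind forecast of 50.0 kcal/mol for the barrier in electronic energy at B3LYP-D3/TZVP in the gas phase (above the reactant as the data set optimised it on its own) lies 9.0 kcal/mol under the calculated value. On the position of the transition state: the blind forecast that the transition state would be late does not hold: the transition state is central. On the forming bond: the blind forecast of 1.40 Å for C8-H1 at the transition state is 0.19 Å shorter than the calculated value. On the breaking bond to hydrogen: the forecast of 1.30 Å for N1-H1 is 0.14 Å longer than the calculated value and counts as a hit.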